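Read the drawn structures and nothing else: `c1cc(Cn2c3c(nc(Cl)n[c:1]3[Cl:6])nc2)cc(CCl)c1.[O-:8][c:9]1ccccc1>>c1ccc(cc1CCl)Cn1c2[c:1](nc(nc2nc1)Cl)[O:8][c:9]1ccccc1.[Cl-:6]`. C1 carries Cl6 and stands in a ring between a ring nitrogen and a ring-fusion carbon. That fusion carbon holds the nitrogen that bears the benzylic methylene. The same ring has a second chlorine, on the carbon between its two nitrogens, and the benzene ring bears a chloromethyl group. In the other reactant, O8 carries the negative charge and is bonded to C9 of a phenyl ring. C1-O8 forms and C1-Cl6 breaks. The drawing shows an attack of an anion at an aromatic carbon that carries a halogen.

What has to be known before anything can be claimed? A drawing gives no lengths, so begin with the bond that has to break. The calculation supplies a C1-Cl6 distance of 1.72 Å at the start of the path. What does the new bond measure once it is made? Here the computed value is a C1-O8 distance of 1.33 Å at the path's product end. And what lies between those two pictures? The saddle point shows lengths of 1.91 Å for C1-O8 and 1.78 Å for C1-Cl6 at the saddle point.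

Lengths alone leave open how much bonding each contact holds. For that measure, GFN2-xTB supplied both the charges and the Wiberg bond orders. The computed saddle point has a bond order of 0.41 for C1-O8 at the saddle point and a bond order of 0.89 for C1-Cl6. What of the link between the oxygen and its phenyl ring? That contact comes with a bond order of 1.21 for C9-O8. Which partner supplies the electrons? The phenoxide has given up charge at the saddle point, and the substrate has taken up charge at the transition state.

What is the barrier, then? A figure means nothing until its basis is named: barriers start from the complex of both partners, as gas-phase free energy (1 atm, 298 K, low modes after Grimme), unless noted. The energies and structures stem from a neural network potential named OrbMol v2. For this step the computed figure is a barrier of 9.3 kcal/mol. One question remains: where do the products lie? The step comes with a -26.7 kcal/mol reaction energy between the minima at either end, where the products remain together as one complex. The path started from a single starting conformer. The potential imitates ωB97M-V with def2-TZVPD. To agree with DFT on like steps, the energy of the saddle point was lowered by three tenths of a kcal/mol.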